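Which ring of atoms carries the change of bonds in `C/[CH:9]=[C:5](\CC#N)[O:7][B:8](C)C.[CH2:3]=[O:1]>>C[C@H:9]([C:5](CC#N)=[O:7])[CH2:3][O:1][B:8](C)C`? Six atoms make it up, in this sequence: C9, C5, O7, B8, O1, C3, and back to C9. The step drawn here, read from left to right, is an aldol addition of a boron enolate to an aldehyde over a ring of six in which boron passes from the enolate's oxygen to the aldehyde's.

What are the two molecules on the left? `C/[CH:9]=[C:5](\CC#N)[O:7][B:8](C)C` is the boron enolate. Its oxygen O7 is bonded to the boron atom B8, and B8 carries two methyl groups. Across the carbon-carbon double bond of the enolate, C9 carries a methyl group and C5 carries a cyanomethyl group. `[CH2:3]=[O:1]` is the aldehyde, formaldehyde, with C3 as its carbon and O1 as its oxygen.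

What stands on the right? There is one molecule, `C[B:8](C)[O:1][CH2:3][C@H:9](C)[C:5](=[O:7])CC#N`. It is a ketone, with O7 as the carbonyl oxygen on C5. The boron atom B8, with its two methyl groups, is bonded to O1. C9 is a stereocentre, drawn with one defined configuration, and the former aldehyde carbon C3 is now a methylene group on it.

Which bonds are new, and which are gone? Two bonds form: C9-C3 and B8-O1. One breaks: O7-B8. C5-O7 rises to a double bond. C9-C5 drops to a single bond, and O1-C3 drops to a single bond.

Throughout this class two molecules become one; for both reaction energies the reactant side's energy is taken off the product side's: a difference between the separate, relaxed molecules of the two sides; the geometries, the harmonic frequencies and the energies all come from one level, B3LYP-D3(BJ)/def2-SVP in the gas phase; free energies are for ideal gases at 298.15 K, each species at 1 atm; the entropy term of a correction is minus that temperature times the change of entropy, so a loss of entropy gives it a plus sign. The electronic reaction energy of this step, -35.3 kcal/mol, becomes -19.0 kcal/mol in free energy: the correction amounts to +16.3 kcal/mol. +12.7 kcal/mol is the entropy term by itself: two freely moving molecules have become one, which trades translation and rotation for vibration; beside the entropy term stands +3.6 kcal/mol of zero-point energy and thermal enthalpy.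

Leaving the class aside and counting all 30,148 computed steps in which two molecules become one, none larger than 28 non-hydrogen atoms, +18.1 kcal/mol is the median correction, and from +16.0 kcal/mol to +19.8 kcal/mol lie four in five; for a similar step of a class not counted here the rule by the count of molecules says: add 18.1 kcal/mol to its electronic reaction energy; margin 2.1 kcal/mol. The margin is too narrow for some kinds of joining, though, whose correction is only about 15 kcal/mol. Within the class, over 70 counted steps, the correction has its median at +16.3 kcal/mol; +15.0 kcal/mol to +16.9 kcal/mol holds four of five; this step lies inside that range. To estimate the reaction energy in free energy of a further step of this class, add 16.3 kcal/mol to its electronic reaction energy and allow a margin of 1.3 kcal/mol, and at least four in five of the counted corrections lie that near the median; neither margin says how accurate a reaction energy is at this level: each measures the spread of the correction.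

For this step the count of molecules alone leads to -17.2 kcal/mol, the calculation to -19.0 kcal/mol: a gap of 1.8 kcal/mol, inside the count's margin of 2.1 kcal/mol. The class's rule on this step: -35.3 kcal/mol plus 16.3 kcal/mol gives -19.0 kcal/mol, which is the computed value to the tenth; the nearer estimate is the class's.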